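`Fc1cc(F)c[c:5]([B:8]2OCCO2)c1.C[C:7](=[O:1])[OH:2]`

In the aryl partner, C5 carries the boron atom B8, and B8 is bonded to two oxygen atoms of a ring. Two fluorine atoms stand on the aryl ring, each meta to C5. In the acid, C7 carries a methyl group, the doubly bonded O1 and the hydroxyl oxygen O2, and O2 carries the hydrogen H2. The step as drawn is `Fc1cc(F)c[c:5]([B:8]2OCCO2)c1.C[C:7](=[O:1])[OH:2]>>Fc1cc(F)c[cH:5]c1.C[C:7]([O:1][B:8]1OCCO1)=[O:2]`. As drawn, from left to right, this step is a protonolysis of a carbon-boron bond by a carboxylic acid through a six-membered ring. In it, B8-O1 and C5-H2 form, while B8-C5 and H2-O2 break. The reacting atoms form a ring of six atoms at the transition state: B8, O1, C7, O2, H2 and C5.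

The forecaster reasoned that the Lewis acidic B8 would bind O1 easily. It reasoned that the proton transfer from O2 would then be cheap. The forecaster concluded that H2 would move first, with H2-O2 largely broken and C5-H2 forming at the saddle point. The forecaster expected that B8-C5 would stay mostly intact at the saddle point and that its cleavage would finish on the other side. The forecaster concluded that the path would run in two stages through one saddle point. That saddle point would sit roughly midway between the two ends in overall geometry. The forecaster judged that a moderately acidic boron and an electron-poor aryl carbon would fix the height of the barrier.

Barriers are counted from the complex of the two partners; unless something else is named they are given in electronic energy, in the gas phase, at B3LYP-D3(BJ)/def2-SVP. By bond order is meant the Wiberg bond order in the IAO basis, by charge the IAO charge. The atoms to watch on the climb are B8 and O1: 25% into the stretch of the path in which the bonds change, the electronic energy at B3LYP-D3(BJ)/def2-SVP in the gas phase stands at 12.0 kcal/mol above the complex of the two partners; B8-O1 is 1.82 Å long (bond order 0.42), C5-H2 is 2.13 Å long (0.03), B8-C5 is 1.60 Å long (0.89), H2-O2 is 0.98 Å long (0.78).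

Where does the transition state lie? The transition state lies at 70% of the stretch of the path in which the bonds change. The blind forecast that the transition state would be central holds: judged by how far the bond changes have come, the transition state is central. The saddle point carries a barrier of 27.3 kcal/mol in electronic energy above the complex of the two partners at B3LYP-D3(BJ)/def2-SVP in the gas phase. Beside it stands a barrier of 30.1 kcal/mol in electronic energy above the complex of the two partners at ωB97M-V/def2-TZVP//B3LYP-D3(BJ)/def2-SVP in the gas phase. The blind forecast of 30.0 kcal/mol for the barrier in electronic energy above the complex of the two partners at B3LYP-D3(BJ)/def2-SVP in the gas phase lies 2.7 kcal/mol over the calculated value. At the saddle point the bond to watch is B8-O1: B8-O1 is further along than B8-C5 at the transition state, and at the transition state, B8-O1 is further along than H2-O2.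

Do the bonds at H2 change together or one after the other? Along the path H2-O2 and C5-H2 change together. The blind forecast that the path would run in two stages does not hold: along the path the bonds change in one stage. At what point of the stretch do H2-O2 and B8-C5 reach their midpoints? H2-O2 reaches half of its change at 70% of the stretch of the path in which the bonds change, and B8-C5 reaches half of its change at 72% of that stretch. The blind forecast that H2-O2 would change before B8-C5 along the path stays open: the calculation does not settle it.

Past the saddle point, the atoms to watch are C5 and H2: 99% into the stretch of the path in which the bonds change, the electronic energy at B3LYP-D3(BJ)/def2-SVP in the gas phase stands at 5.1 kcal/mol above the complex of the two partners; B8-O1 is 1.39 Å long (bond order 0.99), C5-H2 is 1.07 Å long (0.85), B8-C5 is 2.47 Å long (0.07), H2-O2 is 1.84 Å long (0.04). The point at 99% of that stretch is not the path's end: its energy stands 20.1 kcal/mol above the minimum at the product end of the path. The calculation gives a reaction energy of -15.0 kcal/mol in electronic energy between the minima at the two ends of the path at B3LYP-D3(BJ)/def2-SVP in the gas phase.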